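`Br[C:3]#[N+:9][O-:6].CC[C:2](C=O)=[CH2:5]>>CC[C@@:2]1(C=O)[O:6][N:9]=[C:3](Br)[CH2:5]1`

`N#C[C:3]#[N+:9][O-:6].CC[C:2](C=O)=[CH2:5]>>CC[C@:2]1(C=O)[O:6][N:9]=[C:3](C#N)[CH2:5]1`

Taken from left to right as drawn, the one reaction is a 1,3-dipolar cycloaddition of a nitrile oxide to an alkene and so is the other.

Single change between the two: the bromo member has a bromine atom on C3, the cyano member a cyano group on C3. Left-hand side, both members: two separate molecules. One is the nitrile oxide, a chain of the group, C3, N9 and O6, with a triple bond C3-N9, a formal plus charge on N9 and a formal minus charge on O6. The other is the alkene, with a methylene end C5 double-bonded to C2, and C2 carrying an ethyl group and an aldehyde group. Right-hand side, both members: one molecule, a five-membered ring of O6, N9, C3, C5 and C2, with no formal charges left. New in the ring are two bonds, C3-C5 and O6-C2. C3-N9 drops to a double bond and C5-C2 drops to a single bond; no bond breaks as drawn. The changed group stands directly on C3 on both sides, so it sits on an atom whose bonds change: the nitrile oxide carbon at the left, the ring carbon at the right, bonded there to N9 and C5.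

Only the level changes; the reaction energies stay electronic and in the gas phase; a reaction energy is, for both members, the difference between the separate, relaxed molecules of the two sides, left-hand side subtracted from right-hand side; lower means further towards the negative; at 1.0 kcal/mol or less apart, two reaction energies are too close to call; structures are not part of the comparison: reactants and products are those optimised at B3LYP-D3(BJ)/def2-SVP for both levels.

At M06-2X/def2-TZVP, -51.2 kcal/mol is computed as the reaction energy of the bromo member, -45.6 kcal/mol as that of the cyano member, so that the bromo member lies 5.6 kcal/mol lower.

For the reaction energy at ωB97M-V/def2-TZVP the calculation returns -55.9 kcal/mol for the bromo member and -50.2 kcal/mol for the cyano member, so that the bromo member lies 5.7 kcal/mol lower.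

Subtracting the bromo member's reaction energy from the cyano member's gives the energy of a formal exchange: the cyano member's reaction forwards, the bromo member's backwards.

As the level changes, the bromo member's reaction energy shifts by -4.7 kcal/mol, the cyano member's by -4.6 kcal/mol; that takes the difference from +5.6 kcal/mol to +5.7 kcal/mol: a change of 0.1 kcal/mol.

Within the class (865 counted pairs from 961 reactions), by size, reaction energies shift by 4.3 kcal/mol in the median and differences change by 0.3 kcal/mol; eight in ten differences change by no more than 0.7 kcal/mol; ranking is possible at M06-2X/def2-TZVP for 595 pairs: at ωB97M-V/def2-TZVP the ranking comes out the same in 561, opposite in none, too close to call in 34; this pair is part of that count.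

For one more pair from the class, take the difference at ωB97M-V/def2-TZVP to be its value at M06-2X/def2-TZVP: within 0.7 kcal/mol of that value eight times out of ten; in 561 of the 595 ranked pairs the lower member stays the same; one reaction energy alone shifts by 4.3 kcal/mol in the median, at least double the 0.3 kcal/mol of a difference; whether either level is right in itself, these counts do not say.

Carried over unchanged, this pair's difference would be off by 0.1 kcal/mol, within the 0.7 kcal/mol allowed; the bromo member stays the lower member, at M06-2X/def2-TZVP and at ωB97M-V/def2-TZVP.

How often such an estimate holds was counted on some computed cases of the class; for further cases it may hold less often.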